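`C/[N:7]=[C:9](\c1ccc(C2OCCO2)cc1)[N:1]=[N+:5]=[N-:6]`

N7 carries a methyl group. Its neighbour C9 carries a phenyl ring with a cyclic acetal at the para position, and C9 is also bonded to N1, the first nitrogen of the azide chain N1, N5, N6. The step as drawn is `C/[N:7]=[C:9](\c1ccc(C2OCCO2)cc1)[N:1]=[N+:5]=[N-:6]>>C[n:7]1[c:9](-c2ccc(C3OCCO3)cc2)[n:1][n:5][n:6]1`. As drawn, from left to right, this step is an azide-tetrazole ring closure. The product `C[n:7]1[n:6][n:5][n:1][c:9]1-c1ccc(C2OCCO2)cc1` holds a five-membered ring in place of the open chain. N7-N6 is the new bond, and no bond breaks as drawn; C9-N1 rises to a double bond, and N7-C9 and N1-N5 drop to single bonds.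

From the structures one would expect the lone pair of N7 to attack N6 as the azide chain bends toward it. The forecaster reasoned that this bending would sacrifice stabilisation of the linear azide and would be the main cost of the barrier. It reasoned that the methyl group on N7 would nudge the barrier down slightly. The forecaster expected a clearly downhill step from the new sigma bond and the stabilisation of the tetrazole ring.

What follows is electronic energy at ωB97M-V/def2-TZVP on geometries from B3LYP-D3(BJ)/def2-SVP in the gas phase wherever nothing else is named, with each barrier counted from the reactant at its lowest located minimum. The calculation assigns the step a barrier of 13.8 kcal/mol in electronic energy above the reactant at its lowest located minimum at ωB97M-V/def2-TZVP//B3LYP-D3(BJ)/def2-SVP in the gas phase. On the height of the saddle point, the blind forecast of 19.0 kcal/mol for the barrier in electronic energy above the reactant at its lowest located minimum at ωB97M-V/def2-TZVP//B3LYP-D3(BJ)/def2-SVP in the gas phase lies 5.2 kcal/mol over the calculated value.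

Zero-point energy enters first, with a barrier of 13.4 kcal/mol in electronic energy with zero-point energy above the reactant at its lowest located minimum at ωB97M-V/def2-TZVP//B3LYP-D3(BJ)/def2-SVP in the gas phase. Enthalpy comes next, as a barrier of 12.9 kcal/mol in enthalpy above the reactant at its lowest located minimum at ωB97M-V/def2-TZVP//B3LYP-D3(BJ)/def2-SVP in the gas phase. The harmonic treatment then yields a barrier of 15.2 kcal/mol in free energy (harmonic, 1 atm) above the reactant at its lowest located minimum at ωB97M-V/def2-TZVP//B3LYP-D3(BJ)/def2-SVP in the gas phase. Handling the low modes after Grimme yields a barrier of 14.5 kcal/mol in free energy (low modes after Grimme, 1 atm) above the reactant at its lowest located minimum at ωB97M-V/def2-TZVP//B3LYP-D3(BJ)/def2-SVP in the gas phase. The standard state of a free energy for a dissolved species is the reference concentration to which that free energy refers. On the molar standard state, the harmonic treatment stands at a barrier of 15.2 kcal/mol in free energy (harmonic, 1 M) above the reactant at its lowest located minimum at ωB97M-V/def2-TZVP//B3LYP-D3(BJ)/def2-SVP in the gas phase. The Grimme treatment on that standard state stands at a barrier of 14.5 kcal/mol in free energy (low modes after Grimme, 1 M) above the reactant at its lowest located minimum at ωB97M-V/def2-TZVP//B3LYP-D3(BJ)/def2-SVP in the gas phase.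

The step leads on to the tetrazole. The path has a -18.2 kcal/mol reaction energy in electronic energy between the minima at the two ends of the path at B3LYP-D3(BJ)/def2-SVP in the gas phase. Its two minima also show a -23.6 kcal/mol reaction energy in electronic energy between the minima at the two ends of the path at ωB97M-V/def2-TZVP//B3LYP-D3(BJ)/def2-SVP in the gas phase. The relaxed molecules show a -23.5 kcal/mol reaction energy in electronic energy between the separate, relaxed molecules of the two sides at ωB97M-V/def2-TZVP//B3LYP-D3(BJ)/def2-SVP in the gas phase. The blind forecast of -14.0 kcal/mol for the reaction energy in electronic energy between the separate, relaxed molecules of the two sides at ωB97M-V/def2-TZVP//B3LYP-D3(BJ)/def2-SVP in the gas phase lies 9.5 kcal/mol over the calculated value.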